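`C[C:6]1=[N+:4]([O-:2])CCC1.C/[CH:3]=[CH:9]\CC#N`

Start with what is drawn. In the cyclic partner, C6 carries a methyl group and is double-bonded to N4; N4 holds the formal plus charge, and O2, bonded to N4, holds the formal minus. A chain of three methylene groups joins N4 back to C6. The ring in this partner has five atoms. On the alkene, C3 carries a methyl group and one hydrogen, and C9 carries one hydrogen and a methylene group that leads on to the cyano group. The cyano group is thus one carbon away from C9, with that methylene in between.

The step as drawn is `C[C:6]1=[N+:4]([O-:2])CCC1.C/[CH:3]=[CH:9]\CC#N>>C[C@:6]12CCC[N:4]1[O:2][C@@H:3](C)[C@H:9]2CC#N`.

The step drawn here, read from left to right, is a 1,3-dipolar cycloaddition of a nitrone to an alkene.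

Two bonds form: C6-C9 and O2-C3. C6-N4 drops to a single bond, and C9-C3 drops to a single bond. C6 has no hydrogen on it, so the new bond C6-C9 gives a carbon with four non-hydrogen neighbours: the methyl group, a ring methylene, N4 and C9. A new ring closes through C6, N4, O2, C3 and C9, and it shares C6-N4 with the old ring. The transition state in the calculation has the endo shape, with the methyl group on C3 as the reference group.

For what comes next I keep to the setting, unless another is named: electronic energy, B3LYP-D3(BJ)/def2-SVP, the gas phase, with a barrier measured from the complex of the two partners. Throughout, by bond order is meant the Wiberg bond order in the IAO basis. The atoms to watch are C6 and C9 on one side, O2 and C3 on the other. 23% of the way along the stretch of the path in which the bonds change, the electronic energy at B3LYP-D3(BJ)/def2-SVP in the gas phase lies 13.5 kcal/mol above the complex of the two partners; C6-C9 measures 2.54 Å (bond order 0.11), O2-C3 measures 2.29 Å (0.13).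

Where does the transition state lie? The transition state lies at 54% of the stretch of the path in which the bonds change. How high is the barrier? The calculation has a barrier that comes to 21.5 kcal/mol above the complex of the two partners, in electronic energy at B3LYP-D3(BJ)/def2-SVP in the gas phase. Beside it stands a barrier that comes to 23.9 kcal/mol above the complex of the two partners, in electronic energy at ωB97M-V/def2-TZVP//B3LYP-D3(BJ)/def2-SVP in the gas phase.

Is one of the two forming bonds further along at the transition state? O2-C3 and C6-C9 are about equally far along at the transition state. And how far have they got there? At the transition state the two forming bonds stand, on average, at 44% of their change in bond order; under 40% counts as early and over 60% as late, so it is central; the per cent of the stretch measures something else, the place on the way.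

Do C6-C9 and O2-C3 change together, or one after the other? Along the path O2-C3 and C6-C9 change together. The path runs in one stage.

Beyond the transition state, the bonds to read are again C6-C9 and O2-C3. 73% of the way along the stretch of the path in which the bonds change, the electronic energy at B3LYP-D3(BJ)/def2-SVP in the gas phase lies 16.6 kcal/mol above the complex of the two partners; C6-C9 measures 1.99 Å (bond order 0.67), O2-C3 measures 1.79 Å (0.66).

The point at 73% of that stretch is not the path's end: its energy stands 26.0 kcal/mol above the minimum at the product end of the path. In the calculation the step has a reaction energy of -9.4 kcal/mol between the minima at the two ends of the path, in electronic energy at B3LYP-D3(BJ)/def2-SVP in the gas phase.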